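`N#[C:6][C:1](=[O:4])[C:8](N)=O`

Start with the bonds to be made and broken, C8-C6, C8-C1 and C1-C6, and find their atoms in the reaction as drawn: `N#[C:6][C:1](=[O:4])[C:8](N)=O>>[O+:4]#[C-:1].N#[C:6][C:8](N)=O`. This step is classed by the bonds that change in it: a carbon-carbon bond forms, two carbon-carbon bonds break and a carbon-oxygen double bond becomes a triple bond; the other members are steps that start from one molecule, taken from two public data sets and computed anew, that share this pattern. The class takes in which changing bonds share an atom and leaves out all else in a structure; in size the members go up to 10 non-hydrogen atoms.

What is the reactant? It is an open chain with C1 in the middle, and C1 carries a double bond to O4. You will see two carbon neighbours on C1. One is C6, the carbon of a cyano group. The other is C8, the carbon of a primary amide group, which bears an amino group and its own carbonyl oxygen.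

What happens at C1? C8-C1 breaks and C1-C6 breaks, and C1 then bears O4 alone. C1-O4 rises to a triple bond, drawn with a formal positive charge on O4 and a formal negative charge on C1: that product is carbon monoxide. And what becomes of C6 and C8? C8-C6 forms, and it is the one new bond in the second product, where the cyano carbon C6 is bonded directly to the amide carbon C8. Where is there a ring? At the saddle point, three of the four labelled atoms form a ring, and the fourth lies outside it.

In this class one molecule passes through the saddle point; its barriers here are measured from the minimum at the reactant end of the path, at B3LYP-D3(BJ)/def2-SVP, gas phase, on that level's own geometries and harmonic frequencies. Zero-point energy is what a molecule's vibrations keep at absolute zero; a barrier takes in its change from starting point to saddle point. This step's barrier goes from 67.9 kcal/mol in electronic energy to 65.2 kcal/mol with zero-point energy: by -2.7 kcal/mol. 36 steps counted for the class: a median correction of -3.2 kcal/mol, four in five between -4.1 kcal/mol and -2.7 kcal/mol; this step's correction lies at the upper end of that range. A margin of 0.9 kcal/mol around the electronic barrier less 3.2 kcal/mol took in at least four in five of these steps: keep it for a further step. For this step the median correction gives 64.7 kcal/mol, the computed barrier 65.2 kcal/mol: a gap of 0.5 kcal/mol, inside the margin.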